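Which bonds change in each of these two reactions, and what does the calculation give for the climb to each saddle point? The first reaction is drawn as `C[OH:7].[H]/[N:12]=[NH+:6]/[O-:2]>>C[O:7][NH:12][NH:6][OH:2]`, and the second reaction as `C[C:5](C)=[NH:3].[H]/[N:11]=[C:1](/C)N>>C[C:5]1(C)[NH:3][C:1](C)(N)[NH:11]1`. In the first reaction, O7 is the oxygen of a methanol molecule: it carries the methyl group and H7, the hydrogen of the hydroxyl group. N12 is the end nitrogen of the compound drawn beside it; it bears a hydrogen of its own and a double bond to N6. N6 is the middle atom of that three-atom chain, bears a hydrogen as well and carries the formal positive charge. O2 is the terminal oxygen, bonded to N6 alone, and carries the formal negative charge. In the second reaction, C5 is the carbon of an imine: it bears two methyl groups and a double bond to N3, and N3 bears one hydrogen. C1 is the carbon of an amidine: it bears a methyl group, an amino group and a double bond to N11, and N11 bears one hydrogen. No formal charge stands anywhere in the second reaction's drawing.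

Two bonds form in the first reaction and one breaks. O7 attaches to N12, so N12-O7 forms. H7 moves from O7 to O2, so O7-H7 breaks and O2-H7 forms. In the same step N6-N12 drops to a single bond. The product is an open chain that runs from the methyl group through O7, N12, N6 and O2 to H7, with one hydrogen on each nitrogen. What stands there at the end that was absent at the start is a link from the methoxy oxygen to nitrogen and a hydroxyl group on O2, and the formal charges of the start are gone from the drawing. At the transition state of the first reaction, the reacting atoms O7, H7, O2, N6 and N12 form a ring of five atoms.

Two bonds form in the second reaction and none breaks. C1-N3 forms between the amidine carbon and the imine nitrogen, and N11-C5 forms between the amidine nitrogen and the imine carbon. C1-N11 drops to a single bond, and C5-N3 drops to a single bond in the same step. The product is a ring of four atoms, C5, N3, C1 and N11, with two methyl groups on C5 and a methyl and an amino group on C1. Both ring carbons now carry four single bonds, and neither imine nor amidine remains in the drawing. At the transition state of the second reaction, the reacting atoms likewise form a ring, here of four atoms.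

Each reaction turns a double bond to nitrogen into a single bond and makes two new bonds at its reacting atoms. Each ends with a neutral product that carries no formal charge. The drawings part elsewhere: the first reaction ends in an open chain and the second reaction in a ring, and the first reaction has oxygen among its reacting atoms while the second reaction has carbon and nitrogen there. Placed next to each other, in the first reaction a hydrogen is among the atoms whose bonds form or break, in the second reaction none is; both start from two molecules and end as one; the two are paired because their electronic barriers lie within 5.0 kcal/mol, their heavy atoms within three, they share no molecule and are not of one class. H7 starts on O7 in the first reaction's drawing and ends on O2. N3 and N11 each keep the hydrogen they start with in the second reaction's drawing.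

All barriers here stand at ωB97M-V/def2-TZVP on geometries from B3LYP-D3(BJ)/def2-SVP in the gas phase; each barrier is counted from the separated molecules. A frequency calculation at B3LYP-D3(BJ)/def2-SVP gives the zero-point and thermal terms; the temperature is 298.15 K. For the first reaction, in kcal/mol: 43.1 in electronic energy, 42.3 with zero-point energy, 41.3 as an enthalpy, 53.1 as a free energy (harmonic, 1 atm), 51.3 as a free energy (low modes after Grimme, 1 M). The barrier of the second reaction, kind by kind, in kcal/mol: 46.1 (electronic energy), 47.2 (with zero-point energy), 46.2 (enthalpy), 60.3 (free energy, harmonic, 1 atm), 58.8 (free energy, low modes after Grimme, 1 M). From 1 atm to 1 M both free-energy barriers fall by 1.9 kcal/mol at 298.15 K (RT ln 24.46): in each reaction two molecules become one saddle point. Apart from the standard state, the last step moves the first reaction's barrier by +0.1 and the second's by +0.4 kcal/mol: the low modes' treatment after Grimme.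

The second reaction's barrier is the higher in both: by 3.0 kcal/mol in electronic energy and by 7.5 kcal/mol in free energy (low modes after Grimme, 1 M), a gap wider by 4.5 kcal/mol. Zero-point energy gives -1.9, the step to enthalpy 0.0, the step to free energy -2.3 and the last step -0.3 kcal/mol to the first reaction's barrier less the second's; a plus raises the first reaction's barrier against the second's. Of the four steps the step to free energy moves the gap most; in 42 of every 100 pairs of this kind (a hydrogen at the changing bonds in one reaction alone; both from two molecules to one) chosen as this one is, computed alike, in which one step leads at all, the same step leads. Going from enthalpy to free energy (harmonic, 1 atm) moves the second reaction's barrier by +14.1 and the first reaction's by +11.8 kcal/mol: the second reaction's step is the higher by 2.3 kcal/mol. The first reaction: translation +10.4, rotation +4.2, vibrations -2.8 kcal/mol: together the step of +11.8 kcal/mol from enthalpy to free energy (harmonic, 1 atm). Of the second reaction's step of +14.1 kcal/mol from enthalpy to free energy (harmonic, 1 atm), translation gives +10.7, rotation +6.0, the vibrations -2.6 kcal/mol. The gap between the two steps comes from the motion of whole molecules (translation and rotation): 2.1 kcal/mol; in the vibrations the two steps differ by no more than 0.5 kcal/mol; in 82 of 100 pairs of this kind in which this step leads the larger of the two differences comes from the motion of whole molecules. The zero-point step is the lower where a hydrogen is among the atoms whose bonds form or break, as in 67 of 100 pairs of this kind; here every pair of the kind is counted, whichever step leads, and only the two zero-point steps are compared.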